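Question: for the insertion of the imine `[H]/N=C\C` into the ketoamide `CC(=O)C(N)=O`, giving `CC(=O)N[C@@H](C)C(N)=O`, how high is the barrier and what does the transition state look like?

The forecaster could see the drawn structures, the bonds that change and the setting of the calculation; it could see no computed number. The labelled reaction is `[H]/[N:8]=[CH:3]\C.C[C:2](=O)[C:4](N)=O>>C[C:2](=O)[NH:8][C@@H:3](C)[C:4](N)=O`. Read off the drawing, C4-C3 forms, C2-N8 forms and C4-C2 breaks. The reacting atoms C2, C4, C3 and N8 make a ring of four atoms at the transition state. In the product the acetyl carbon C2 sits on nitrogen, and the amide carbon C4 sits on the former imine carbon C3.

The forecaster reasoned that a four-centre arrangement would carry a heavy intrinsic cost, since it thought the orbital overlap would be poor and the reorganisation of bonds large. It thought that a nucleophilic nitrogen meeting an electrophilic acetyl carbon would take something off that cost. A high barrier was nevertheless expected. On the look of the transition state, the forecaster argued that a product lying much below the reactants should pull the saddle point toward the reactant side. It reasoned as well that all three changing bonds would have to be advanced in a four-membered ring, and it concluded that the transition state would be central. The breaking bond was expected to be clearly stretched, and the forming carbon-carbon bond was expected to be somewhat longer than that.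

The saddle point and the energies are the RGD1 data set's: electronic energies at B3LYP-D3/TZVP in the gas phase, each side as the set optimised it, each molecule on its own. The set assigned the saddle point to this reaction with a trained classifier and reports no path followed from it at a DFT level. Bond orders (Wiberg, IAO basis) and IAO charges are ours, at B3LYP-D3(BJ)/def2-SVP on the set's geometries.

Geometry comes before energy. For the new carbon-carbon contact the optimised saddle point has C4-C3 measuring 2.35 Å at the transition state. On that distance, the forecast of 2.15 Å for C4-C3 came out 0.20 Å too short. The bond between the two carbonyl carbons appears there with C4-C2 measuring 2.08 Å, and the forecast of 2.02 Å for C4-C2 came out 0.06 Å too short, which counts as a hit. The carbon-nitrogen contact completes the ring, with C2-N8 measuring 1.56 Å.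

The bond orders say how far each change has come: C4-C3 has made 23% of its change in bond order, C2-N8 has made 63% of its change in bond order, and C4-C2 has made 58% of its change in bond order. C2-N8 is further along than C4-C3 at the transition state. Over the set, the three forming and breaking bonds have made 48% of their change in bond order on average at the transition state. The blind forecast that the transition state would be central holds: the transition state is central.

Now the energies. The step as a whole has a reaction energy of -35.9 kcal/mol. The way back faces an 85.5 kcal/mol reverse barrier above the product. In the forward direction the calculation finds a 49.7 kcal/mol barrier above the separate reactants. Against this value, the blind forecast of 40.0 kcal/mol for the barrier came out 9.7 kcal/mol too low.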